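`[H]/N=[C:6](/[N:4]=[C:5]=N)[O:2]C`

C6 carries three groups as drawn: a methoxy group through O2, an imine nitrogen with its hydrogen, and N4. N4 is the link to the neighbouring carbon, C5, which has no substituent beyond its two double bonds: one to N4, the other to a terminal nitrogen that bears a hydrogen. N4, C5 and that terminal nitrogen make up a carbodiimide unit, attached through N4 to the imino carbon C6. The step as drawn: `[H]/N=[C:6](/[N:4]=[C:5]=N)[O:2]C>>[H]/N=[C:5](\[N:4]=[C:6]=N)[O:2]C`. What is called its class here: steps of two public data sets, computed anew, whose bonds form, break and change in order between the same elements and in the same pattern as this one's.

There is one neutral molecule on each side, with no formal charge on any atom, and no second molecule takes part. The methoxy group shifts from C6 to C5, the two carbons flanking N4, and O2 keeps its methyl group throughout. The C6-O2 bond breaks and the new O2-C5 bond forms. At the saddle point the reacting atoms O2, C6, N4 and C5 form a ring of four atoms. In the same step N4-C5 drops to a single bond and C6-N4 rises to a double bond. In the product C5 bears the methoxy group, a single bond to N4 and a double bond to its imine nitrogen, while C6 is now the central carbon of the carbodiimide unit, double-bonded to N4 and to its terminal nitrogen. With the labels stripped, the two drawn structures share one connectivity and differ in the geometry drawn at the imine double bond.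

On geometries from B3LYP-D3(BJ)/def2-SVP throughout: electronic energies in the gas phase, with barriers from the minimum at the reactant end of the path. The barrier of this step: 39.6 kcal/mol at M06-2X/def2-TZVP; 36.9 kcal/mol at ωB97M-V/def2-TZVP; the move, -2.7 kcal/mol. For that change the class's median is -3.7 kcal/mol over 72 steps computed alike; eight of ten lie between -4.5 kcal/mol and -2.5 kcal/mol; this step lies inside that span. What to allow for on a next step of this class computed alike: 1.2 kcal/mol around the barrier at M06-2X/def2-TZVP with the class's median added, as in eight of ten or more of these steps. On this step itself 39.6 kcal/mol with the median added gives 35.9 kcal/mol, 1.0 kcal/mol from the 36.9 kcal/mol at ωB97M-V/def2-TZVP: within that allowance; with nothing added the two barriers lie 2.7 kcal/mol apart; this step is itself among the 72 steps counted.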